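`[H]/N=[C:4]1/C[C:2]1(C)[CH3:8].N[CH:6]=[O:5]`

The bonds of this step change within a ring of six atoms at the saddle point, C2, C4, C6, O5, H8 and C8, and the reaction as drawn is `[H]/N=[C:4]1/C[C:2]1(C)[CH3:8].N[CH:6]=[O:5]>>[H]/N=[C:4](/C[C:2](C)=[CH2:8])[CH:6](N)[OH:5]`. A carbon-carbon bond forms, a hydrogen-oxygen bond forms, a carbon-carbon bond breaks, a carbon-hydrogen bond breaks, a carbon-carbon single bond becomes a double bond and a carbon-oxygen double bond becomes a single bond: this step and the other members of its class, steps that start from two molecules, taken from a public data set and computed anew, share this pattern of bonds. The class takes in which changing bonds share an atom and leaves out all else in a structure; in size the members go up to 10 non-hydrogen atoms. One molecule, `[H]/N=[C:4]1/C[C:2]1(C)[CH3:8]`, is a three-membered carbon ring made of C2, C4 and a methylene carbon. C4 is the imine carbon of that ring, double-bonded to a nitrogen that bears one hydrogen. C2 holds two methyl groups beside its two ring bonds; the carbon of one of these methyl groups is C8, and H8 is one of its three hydrogens. The other molecule, `N[CH:6]=[O:5]`, is formamide: C6 bears one hydrogen and an amino group and is double-bonded to O5. Between the two molecules, C4-C6 forms and H8-O5 forms. Within the ring molecule, C2-C4 breaks and C8-H8 breaks. C2-C8 rises to a double bond, and C6-O5 drops to a single bond. The product, `[H]/N=[C:4](/C[C:2](=[CH2:8])C)[CH:6](N)[OH:5]`, is an open chain: C6 now bears a hydroxyl group and is bonded to C4, and C8 is the methylene end of a carbon-carbon double bond at C2. One level throughout, B3LYP-D3(BJ)/def2-SVP, gas phase, geometries and harmonic frequencies included; in this class two molecules meet at the saddle point; each barrier is taken from the separated molecules. The energy that vibrations keep at absolute zero, the zero-point energy, differs between starting point and saddle point: that difference is added to the electronic barrier. This step has an electronic barrier of 55.8 kcal/mol; with zero-point energy it stands at 54.3 kcal/mol: a correction of -1.5 kcal/mol. Counted over 48 of the class's steps, the correction has a median of -2.1 kcal/mol; the middle four fifths reach from -3.6 kcal/mol to -0.9 kcal/mol; the step told here lies inside that range. With only the electronic barrier of a further step in hand: take off 2.1 kcal/mol, keep 1.5 kcal/mol as margin; at least four of five counted steps lay inside. What the median correction gives here, 53.7 kcal/mol, misses the computed 54.3 kcal/mol by 0.6 kcal/mol: inside the margin. This step's electronic barrier is better taken from ωB97M-V/def2-TZVP, which on the same geometries gives 65.4 kcal/mol.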